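`FC(F)(F)[C:1]([CH+][C:2](C(F)(F)F)=[CH2:5])=[CH2:3]`

The bonds that have to change are C3-C5, C3-C1 and C2-C5, in the reaction as drawn: `FC(F)(F)[C:1]([CH+][C:2](C(F)(F)F)=[CH2:5])=[CH2:3]>>FC(F)(F)[C+:1]1C=[C:2](C(F)(F)F)[CH2:5][CH2:3]1`. The step drawn here, read from left to right, is a 4 pi electrocyclic ring closure of a pentadienyl cation.

On the left stands an open cation, a chain of five carbons with no ring anywhere. Walk along it from one end. C3, a methylene end, is double-bonded to C1. C1 is joined by a single bond to the central carbon, and the central carbon by a single bond to C2. C2 is double-bonded to C5, the other methylene end. The central carbon carries one hydrogen and, as drawn, the positive charge, with a double bond on either side of it. C1 and C2 each carry a trifluoromethyl group, and both halves of the chain have the same atoms as drawn. No atom enters or leaves in this step: the right side is an isomer of the left.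

The two methylene ends are the atoms that must meet. C3-C5 forms, and it is the one new sigma bond of the step. No bond of the chain breaks outright. C3-C1 drops to a single bond, and C2-C5 drops to a single bond. Each methylene end carries two hydrogens and no substituent, and the trifluoromethyl groups are on the carbons next to the two ends of the new bond.

What is new in the product is a five-membered carbon ring, closed through C3-C5. The positive charge now stands on C1, beside its trifluoromethyl group, and a new ring double bond joins the central carbon to C2.

Geometries from B3LYP-D3(BJ)/def2-SVP; on them electronic energies in the gas phase, barriers from the reactant at its lowest located minimum. 9.4 kcal/mol at B3LYP-D3(BJ)/def2-SVP, 8.5 kcal/mol at B3LYP-D3(BJ)/def2-TZVP: this step's barrier moves by -0.9 kcal/mol between the two. Among the 87 steps of its class computed alike the median move is +0.1 kcal/mol; between -0.8 kcal/mol and +0.4 kcal/mol lie eight of ten: this step lies under the lower end of that span. A small median move, +0.1 kcal/mol: what counts on a next step of this class computed alike is the allowance, 0.9 kcal/mol around the barrier at B3LYP-D3(BJ)/def2-SVP with the median added: it held in eight of ten or more of these steps. For this step the sum is 9.5 kcal/mol and the barrier at B3LYP-D3(BJ)/def2-TZVP 8.5 kcal/mol: 1.0 kcal/mol apart, outside the allowance; taken as it is, the barrier at B3LYP-D3(BJ)/def2-SVP misses that at B3LYP-D3(BJ)/def2-TZVP by 0.9 kcal/mol; this step is itself among the 87 steps counted.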